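`CS(=O)(=O)[C:5]([CH:3]=[CH2:4])=[CH2:8].CCOC(=O)[C:6]#[CH:7]`

A methylsulfonyl group sits on C5, an inner carbon of the chain C4, C3, C5, C8, while C3 next to it carries hydrogen and both chain ends are methylene ends. On the alkyne, C6 bears the ester group and C7 bears hydrogen. The reaction as drawn is `CS(=O)(=O)[C:5]([CH:3]=[CH2:4])=[CH2:8].CCOC(=O)[C:6]#[CH:7]>>CCOC(=O)[C:6]1=[CH:7][CH2:8][C:5](S(C)(=O)=O)=[CH:3][CH2:4]1`.

The step drawn here, read from left to right, is a Diels-Alder reaction with an alkyne as the dienophile.

Turning an acyl group about its bond to the alkyne carbon can give more than one saddle point, and only one of them is given here, so its barrier is not shown to be the lowest; in a check of twelve reactions of ester and ketone alkynes (b3lyp-d3bj with def2-svp, three starts each, one group turned) two or three were found, the next about as high as the lowest on ten.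

Which bonds must change? C4-C6 and C8-C7 form, and these two new bonds close a ring of six atoms. C3-C5 rises to a double bond. C4-C3 drops to a single bond, C5-C8 drops to a single bond, and C6-C7 drops to a double bond.

What would one foresee from these structures alone? The forecaster reasoned that the sulfonyl group on one partner and the ester group on the other would leave a mediocre match of orbital energies. The in-plane bending at C6 and C7 should also cost more than in a comparable alkene. The forecaster expected a barrier above that of a simple butadiene with an activated alkyne because the sulfonyl group should deactivate the diene. For the energy of the whole step, the forecaster reasoned that turning two pi bonds into two sigma bonds should be strongly exothermic. The forecaster mistakenly counted on a modest gain in conjugation in the product to help further; in fact the diene's conjugation is lost, as methylene groups separate the ring's double bonds.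

How high is the saddle point? Energies are given in electronic energy at ωB97M-V/def2-TZVP//B3LYP-D3(BJ)/def2-SVP in the gas phase and a barrier is counted from the separated molecules, unless something else is named. The calculation arrives at a barrier that comes to 15.1 kcal/mol in electronic energy above the separated molecules at ωB97M-V/def2-TZVP//B3LYP-D3(BJ)/def2-SVP in the gas phase. As for the height of this climb, the blind forecast of 24.0 kcal/mol for the barrier in electronic energy above the separated molecules at ωB97M-V/def2-TZVP//B3LYP-D3(BJ)/def2-SVP in the gas phase lies 8.9 kcal/mol over the calculated value.

What becomes of that number as the kind of energy changes? The first move brings a barrier that comes to 15.9 kcal/mol in electronic energy with zero-point energy above the separated molecules at ωB97M-V/def2-TZVP//B3LYP-D3(BJ)/def2-SVP in the gas phase. Next comes a barrier that comes to 15.6 kcal/mol in enthalpy above the separated molecules at ωB97M-V/def2-TZVP//B3LYP-D3(BJ)/def2-SVP in the gas phase. The harmonic treatment then yields a barrier that comes to 28.3 kcal/mol in free energy (harmonic, 1 atm) above the separated molecules at ωB97M-V/def2-TZVP//B3LYP-D3(BJ)/def2-SVP in the gas phase. Seen from the geometry's own level, the barrier, counted from the separated molecules, rises by 13.2 kcal/mol when free energy (harmonic, 1 atm) takes the place of electronic energy at B3LYP-D3(BJ)/def2-SVP in the gas phase. The low modes come next, with a barrier that comes to 29.7 kcal/mol in free energy (low modes after Grimme, 1 atm) above the separated molecules at ωB97M-V/def2-TZVP//B3LYP-D3(BJ)/def2-SVP in the gas phase.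

One choice remains open. The standard state of a free energy for dissolved species is the reference concentration, unit molarity, at which each species is taken to be present. The harmonic form on that footing gives a barrier that comes to 26.4 kcal/mol in free energy (harmonic, 1 M) above the separated molecules at ωB97M-V/def2-TZVP//B3LYP-D3(BJ)/def2-SVP in the gas phase. The form with treated low modes gives a barrier that comes to 27.8 kcal/mol in free energy (low modes after Grimme, 1 M) above the separated molecules at ωB97M-V/def2-TZVP//B3LYP-D3(BJ)/def2-SVP in the gas phase.

What do other levels make of the same structures? With the saddle point and the minima on both sides kept as optimised at B3LYP-D3(BJ)/def2-SVP, the barrier in electronic energy above the separated molecules in the gas phase comes to 9.5 kcal/mol at B3LYP-D3(BJ)/def2-SVP, 13.7 kcal/mol at M06-2X/6-311+G(d,p), 7.8 kcal/mol at PBE0-D3(BJ)/def2-SVP, 9.0 kcal/mol at PBE0-D3(BJ)/def2-TZVP and 15.1 kcal/mol at ωB97M-V/def2-TZVP. Set against the geometry's own level, going from B3LYP-D3(BJ)/def2-SVP to M06-2X/6-311+G(d,p)//B3LYP-D3(BJ)/def2-SVP, in electronic energy in the gas phase, raises the barrier, counted from the separated molecules, by 4.2 kcal/mol. In the second comparison, going from B3LYP-D3(BJ)/def2-SVP to PBE0-D3(BJ)/def2-SVP//B3LYP-D3(BJ)/def2-SVP, in electronic energy in the gas phase, lowers the barrier, counted from the separated molecules, by 1.7 kcal/mol. The third comparison runs likewise: going from B3LYP-D3(BJ)/def2-SVP to PBE0-D3(BJ)/def2-TZVP//B3LYP-D3(BJ)/def2-SVP, in electronic energy in the gas phase, moves the barrier, counted from the separated molecules, by 0.5 kcal/mol: the two values count as about the same.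

Where does the step lead?

The path ends with a reaction energy of -69.2 kcal/mol in electronic energy between the minima at the two ends of the path at ωB97M-V/def2-TZVP//B3LYP-D3(BJ)/def2-SVP in the gas phase.

The geometry's own level has a reaction energy of -69.4 kcal/mol in electronic energy between the minima at the two ends of the path at B3LYP-D3(BJ)/def2-SVP in the gas phase.

The step also carries a reaction energy of -74.4 kcal/mol in electronic energy between the separate, relaxed molecules of the two sides at ωB97M-V/def2-TZVP//B3LYP-D3(BJ)/def2-SVP in the gas phase.

The blind forecast of -50.0 kcal/mol for the reaction energy in electronic energy between the separate, relaxed molecules of the two sides at ωB97M-V/def2-TZVP//B3LYP-D3(BJ)/def2-SVP in the gas phase lies 24.4 kcal/mol over the calculated value.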